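One bond has to be made and two have to be broken in `COC(OC)[C:1]1([C:4](=O)[N:6]=[N+:5]=[N-:8])CC1>>COC(OC)[C:1]1([N:6]=[C:4]=O)CC1.[N:5]#[N:8]`. C1-N6 forms. C1-C4 breaks, and N6-N5 breaks.

The step drawn here, read from left to right, is a Curtius rearrangement.

What are the molecules on the two sides? The reactant `COC(OC)[C:1]1([C:4](=O)[N:6]=[N+:5]=[N-:8])CC1` is an acyl azide. C4 is a carbonyl carbon, joined to C1 on one side and to the azide chain N6, N5, N8 on the other. N5 carries the formal positive charge of that chain and N8 the formal negative charge. The products are the isocyanate `COC(OC)C1(N=C=O)CC1` and dinitrogen `N#N`, both drawn with atoms that carry no formal charge. Every atom of the reactant reappears in one of these two molecules, and nothing else takes part.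

What happens to each bond? C1-N6 forms, and it is the one new bond between atoms that were apart in the reactant. C1-C4 breaks, so C1 ends up on nitrogen, having started on the carbonyl carbon. N6-N5 breaks, so N5 and N8 depart as a molecule of their own. Two further bonds change their order in the same step. C4-N6 rises to a double bond, and N5-N8, drawn double in the azide, becomes the triple bond of dinitrogen. The oxygen stays on C4, drawn with a double bond on both sides, and C4 and N6 stay joined throughout.

What does the step bear at the reacting atoms? C1 is a quaternary carbon and carries no hydrogen. Two of its bonds belong to a three-membered ring, closed by two methylene carbons. A further bond goes to a dimethoxymethyl group, whose carbon holds two methoxy groups and one hydrogen. The ring and the dimethoxymethyl group stay on C1 in the isocyanate, so the carbon that changes its partner is a ring carbon with an acetal carbon next to it. C4 bears nothing beyond C1, its oxygen and N6. N6, N5 and N8 bear no substituents at all.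

Energies are electronic, at B3LYP-D3(BJ)/def2-SVP in the gas phase, counted from the minimum at the reactant end of the path; how far a bond has come means the share made of its change in Wiberg bond order between the path's two ends. The barrier comes to 38.0 kcal/mol, the reaction energy to -46.6 kcal/mol. The saddle point in numbers: C1-N6 2.14 Å (bond order 0.18), C1-C4 1.58 Å (bond order 0.78) and N6-N5 1.79 Å (bond order 0.49). On the mean the three forming and breaking bonds have come 35% of their way at the saddle point; the 165 steps of its class computed alike show a median of 35%, eight of ten between 33% and 36%: this step lies at that median. Halved at the median of their reaction energies, -47.7 kcal/mol, these steps show a median of 35% at the saddle points of the more downhill half and of 35% in the other half: within a point of each other: in this class the two halves do not part; this step is of the less downhill half. Beside two other classes computed alike, from the most downhill on, each with its median reaction energy and the median of how far the bonds have come at its saddle points: this step's class, 165 steps: -47.7 kcal/mol, 35%; a 1,3-dipolar cycloaddition of a nitrone to an alkene, 415 steps: -20.9 kcal/mol, 39%; a cheletropic loss of carbon monoxide from a cyclic ketone to a diene, 333 steps: +28.4 kcal/mol, 58%. On a next step of this step's class allow for 2 points to either side of the class's median: eight of ten or more of its steps lie within that. With the geometries unchanged, a better level, ωB97M-V/def2-TZVP, gives this step a barrier of 30.1 kcal/mol and a reaction energy of -54.4 kcal/mol. At ωB97M-V/def2-TZVP the median reaction energy for this step's class would be about -56 kcal/mol in place of -47.7 kcal/mol.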